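`[CH3:4][OH:1].C[C:3](C)=[N:2]c1cccc(Cl)c1`

Look at what has to happen to the bonds: H4-C3 and H1-N2 have to be made, H4-C4 and O1-H1 have to be broken, and you can find all four in `[CH3:4][OH:1].C[C:3](C)=[N:2]c1cccc(Cl)c1>>[CH2:4]=[O:1].C[CH:3](C)[NH:2]c1cccc(Cl)c1`. As drawn, from left to right, this step is an uncatalysed transfer of two hydrogens from an alcohol to an imine.

Which hydrogens are they? Take the alcohol, methanol. Its carbon, C4, carries three hydrogens and O1; H4 is one of those three, and H1 is the one hydrogen on O1. The molecule has no further carbon. Now the imine. C3 carries two methyl groups and is doubly bonded to N2, and N2 carries a benzene ring as its one further substituent. Where is the chlorine? On that ring, with one ring carbon between the carbon bearing the chlorine and the carbon bearing N2, which puts it meta to the nitrogen. The ring has none of the bonds that change. What do the two ends of the imine double bond receive? H4 goes to C3 and H1 goes to N2, one hydrogen to each end. The two hydrogens leave C4 and O1, two neighbouring atoms of methanol. C3-N2 drops to a single bond, and C4-O1 rises to a double bond. What is new in the products? On one side stands formaldehyde, with C4 now bearing two hydrogens and doubly bonded to O1. On the other stands a secondary amine, with C3 bearing the former H4 and N2 bearing the former H1.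

Counted from the separated molecules: electronic energies, gas phase, geometries from B3LYP-D3(BJ)/def2-SVP throughout. At B3LYP/def2-SVP this step's barrier is 25.9 kcal/mol, at B3LYP-D3(BJ)/def2-SVP 19.2 kcal/mol: a move by -6.7 kcal/mol. For that change the class's median is -6.7 kcal/mol over 62 steps computed alike; eight of ten lie between -8.2 kcal/mol and -5.8 kcal/mol; this step lies inside that span. What to allow for on a next step of this class computed alike: 1.5 kcal/mol around the barrier at B3LYP/def2-SVP with the class's median added, as in eight of ten or more of these steps. For this step too the sum came within the allowance: 19.2 kcal/mol, 0.0 kcal/mol from its barrier at B3LYP-D3(BJ)/def2-SVP; with nothing added the two barriers lie 6.7 kcal/mol apart; this step is one of the 62 steps counted. On the same geometries the more reliable ωB97M-V/def2-TZVP gives this step a barrier of 30.8 kcal/mol.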